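In `C/[CH:1]=[N+:5](/C)[O-:4].C/[N:9]=[CH:6]/CC(F)F>>C[C@H:1]1[N:5](C)[O:4][C@H:6](CC(F)F)[N:9]1C`, the bonds to be made are C1-N9 and O4-C6, and no bond has to be broken. As drawn, from left to right, this step is a 1,3-dipolar cycloaddition of a nitrone to an imine. In the nitrone, C1 is double-bonded to N5, and N5 is singly bonded to O4. N5 carries the formal positive charge and O4 the formal negative charge. C1 bears a methyl group and a hydrogen, N5 bears a methyl group, and these two methyl groups are drawn on opposite sides of the C1-N5 double bond. The imine brings the double bond between N9 and C6. N9 bears a methyl group; C6 bears a hydrogen and a methylene group, which is attached in turn to a carbon with two fluorine atoms and one hydrogen. The methyl group and the methylene group are likewise drawn on opposite sides of their double bond. Each new bond joins an end of the nitrone to an end of the imine: C1 to N9 and O4 to C6. In the same step, C1-N5 drops to a single bond and N9-C6 drops to a single bond. The transition state is exo, and at it the reacting atoms form a ring of five atoms. The product is a neutral five-membered ring with the sequence C1, N5, O4, C6, N9, and neither N5 nor O4 bears a formal charge. C1 and C6 are now drawn as stereocentres, each with one hydrogen and its carbon substituent, and N5 and N9 each keep their methyl group. Barriers from the separated molecules, in electronic energy, in the gas phase, on geometries optimised at B3LYP-D3(BJ)/def2-SVP. At M06-2X/def2-TZVP this step's barrier is 19.8 kcal/mol, at ωB97M-V/def2-TZVP 19.1 kcal/mol: a move by -0.7 kcal/mol. That move has a median of -0.6 kcal/mol in its class (63 steps computed alike) and runs from -1.0 kcal/mol to -0.3 kcal/mol in eight of ten: this step lies inside that span. Add the class's median to a barrier at M06-2X/def2-TZVP: in eight of ten or more of these steps the sum lay within 0.4 kcal/mol of the barrier at ωB97M-V/def2-TZVP; on a next step of the class allow for as much. For this step too the sum came within the allowance: 19.2 kcal/mol, 0.1 kcal/mol from its barrier at ωB97M-V/def2-TZVP; taken as it is, the barrier at M06-2X/def2-TZVP misses that at ωB97M-V/def2-TZVP by 0.7 kcal/mol; this step is itself among the 63 steps counted.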